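Start with what hangs on the reacting atoms in `COC(OC)/[N:4]=[C:1](\C)[N-:7][N+:5]#[C:6]C>>COC(OC)[n:4]1[c:6](C)[n:5][n:7][c:1]1C`. N4 carries the dimethoxymethyl group, a single carbon with two methoxy groups and one hydrogen on it. N4 is double-bonded to C1, and C1 carries a methyl group. From C1 the chain runs on to N7, which bears a formal negative charge and has no substituent of its own. N7 is bonded to N5, which bears a formal positive charge and also has no substituent, and N5 is triple-bonded to C6, which ends the chain with a second methyl group. What I see is an open chain of five atoms, N4, C1, N7, N5 and C6, with the two formal charges side by side on N7 and N5.

Now the right-hand side of the arrow. The two ends of that chain are joined: C6-N4 forms, and the chain becomes a five-membered ring with no formal charges left, a triazole with methyl groups on C1 and C6 and the dimethoxymethyl group on N4, between them. N5 and N7 stand next to each other in the ring. In terms of bookkeeping, one new bond forms and none breaks. The rest is a reshuffling of bond orders along the chain: C1-N4 drops to a single bond, N7-C1 rises to a double bond, and C6-N5, triple on the left, is double in the ring as drawn.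

The practical question is how high the barrier to this closure is. Energies are electronic, at B3LYP-D3(BJ)/def2-SVP; the barrier is counted from the minimum at the reactant end of the path; each number in a solvent rests on single points at the gas-phase geometries and is set against the gas phase; 0.5 kcal/mol or less counts as about the same. For this ring closure the calculation finds a barrier of 3.2 kcal/mol in the gas phase. For acetonitrile, the conductor-like model raises the barrier by 2.0 kcal/mol; SMD raises it by 2.3 kcal/mol. For toluene, the conductor-like model raises the barrier by 1.1 kcal/mol; SMD raises it by 1.4 kcal/mol. Of the two solvents in the conductor-like model, acetonitrile gives the higher barrier, by 0.9 kcal/mol. The two methoxy groups stand on the same carbon on both sides of the arrow. By charge is meant the IAO charge. The labelled atoms are C1, N4, C6, N5 and N7 as drawn, and the bonds that change at them are C6-N4, which forms, N7-C1, which rises to a double bond, and C1-N4 and C6-N5, which each lose one bond order. Signs aside, the labelled atoms bear about as much charge at the transition state as at the reactant end of the path. Take 100 steps computed alike whose labelled atoms bear about as much charge, signs aside, at the transition state: acetonitrile in the conductor-like model lowers the barrier in 46 of them, leaves it about the same in 36 and raises it in 18; this step is among the 18 with the higher barrier; in SMD acetonitrile raises this step's barrier.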